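`C[Si](C)(C)[C:9]([CH:1]=[CH2:3])=[CH2:2].N#C[C:5]#[CH:8]>>C[Si](C)(C)[C:9]1=[CH:1][CH2:3][C:5](C#N)=[CH:8][CH2:2]1`

`C[C:9]([CH:1]=[CH2:3])=[CH2:2].N#C[C:5]#[CH:8]>>C[C:9]1=[CH:1][CH2:3][C:5](C#N)=[CH:8][CH2:2]1`

The two reactions drawn here belong to one class: read from left to right, each is a Diels-Alder reaction with an alkyne as the dienophile.

One swap between the two drawings: the trimethylsilyl member has a trimethylsilyl group on C9, and the methyl member has a methyl group there. Everything else is shared. Each diene is a four-carbon chain running C2, C9, C1, C3, drawn with double bonds at C9-C2 and C3-C1 and a single bond at C1-C9; C2 and C3 are its methylene ends. The partner in both is the same terminal alkyne: a triple bond C5-C8, with a cyano group on C5 and a hydrogen on C8.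

Two bonds form: C3-C5 and C2-C8. No pair of bonded atoms comes apart. C9-C2 and C3-C1 drop to single bonds, C1-C9 rises to a double bond, and C5-C8 goes from triple to double. The changed group sits on C9, an inner diene carbon that forms neither new bond. C9 stands directly next to C2, which does form one.

Each product is a cyclohexadiene, a ring of six carbons in the sequence C9, C1, C3, C5, C8, C2. Its double bonds are C1-C9 and C5-C8, and C2 and C3 are the ring's methylene carbons. The changed group is on C9 and the cyano group on C5, across the ring from each other.

Every barrier below is an electronic energy in the gas phase; for either member a barrier is the height above the separated molecules; one set of geometries, from B3LYP-D3(BJ)/def2-SVP, serves both levels; no lower barrier is named where the two lie within 1.0 kcal/mol.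

The trimethylsilyl member's barrier stands at 11.5 kcal/mol and the methyl member's at 13.3 kcal/mol at B3LYP-D3(BJ)/def2-SVP: the two lie 1.8 kcal/mol apart, and the trimethylsilyl member has the lower barrier.

At ωB97M-V/def2-TZVP, the trimethylsilyl member has a barrier of 18.0 kcal/mol and the methyl member one of 19.9 kcal/mol: the trimethylsilyl member has the lower barrier, by 1.9 kcal/mol.

With the change of level the trimethylsilyl member's barrier moves by +6.5 kcal/mol and the methyl member's by +6.6 kcal/mol; the methyl member's barrier less the trimethylsilyl member's makes a gap of +1.8 kcal/mol before the change and of +1.9 kcal/mol after, a move of 0.1 kcal/mol.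

Among 215 counted pairs that 239 reactions of the class form, the same change of level moves a barrier by 5.9 kcal/mol in the median and a pair's gap by 0.5 kcal/mol, sizes without sign; eight of ten gaps move by 1.0 kcal/mol or less; where the gap is called at B3LYP-D3(BJ)/def2-SVP, in 138 pairs, the order holds at ωB97M-V/def2-TZVP in 113, turns in 1 and is too close to call in 24; this pair is one of those counted.

Should a further pair of this class come up, what the gap is at B3LYP-D3(BJ)/def2-SVP serves as the estimate at ωB97M-V/def2-TZVP, and eight of ten stay within 1.0 kcal/mol of that; a barrier by itself moves by 5.9 kcal/mol in the median, at least twice as far as a gap (0.5 kcal/mol); none of these numbers says how accurate either level is.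

For this pair the gap's move is 0.1 kcal/mol: within the 1.0 kcal/mol that covers eight cases of ten; the order of the two holds, with the trimethylsilyl member the lower at B3LYP-D3(BJ)/def2-SVP as at ωB97M-V/def2-TZVP.

How often such an estimate holds was counted on some computed cases of the class; for further cases it may hold less often.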